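As drawn, the step `CC[C@H]1[O:3][C@H:4]2C[C@@H:1]12>>CC[C@H]1[O+:3]=[C-:4]C[CH2:1]1` carries one ethyl group, and it stands on a ring carbon bonded to O3 and C1; that carbon bears one hydrogen and is itself unlabelled. Steps of two public data sets, computed anew, with the same pattern of forming, breaking and order-changing bonds between the same elements make up its class. The reactant is a saturated bicycle of five ring atoms and holds no other substituent. A four-membered ring of O3, C4, C1 and the ethyl-bearing carbon shares the C4-C1 bond with a three-membered ring of C4, C1 and one methylene carbon. O3 is an ether oxygen, bonded to C4 and to the ethyl-bearing carbon. C4 is bonded to O3, C1, the methylene carbon and H4, so it carries one hydrogen and one oxygen. C1 is bonded to C4, the methylene carbon and the ethyl-bearing carbon, and it carries one hydrogen of its own, which is not labelled. In this step C4-H4 breaks, C4-C1 breaks, C1-H4 forms and O3-C4 rises to a double bond. H4 thus passes from C4 to C1, the neighbouring carbon across the shared bond. At the saddle point three of the four named atoms form a ring, and a bond that changes lies outside it. The product is a single five-membered ring that contains O3, C4, C1, the methylene carbon and the ethyl-bearing carbon. In it C4 bears no hydrogen and a formal negative charge, O3 bears a formal positive charge, and C1 bears two hydrogens. Geometries from B3LYP-D3(BJ)/def2-SVP; on them electronic energies in the gas phase, barriers from the minimum at the reactant end of the path. At M06-2X/def2-TZVP this step's barrier is 59.6 kcal/mol, at ωB97M-V/def2-TZVP 57.5 kcal/mol: a move by -2.1 kcal/mol. The 223 steps of its class computed alike show -0.8 kcal/mol in the median for that change, eight of ten between -2.2 kcal/mol and -0.2 kcal/mol: this step lies inside that span. The barrier at M06-2X/def2-TZVP with the class's median added came within 1.4 kcal/mol of the barrier at ωB97M-V/def2-TZVP in eight of ten or more of these steps: allow for as much on a next step of the class. This step's own sum, 58.8 kcal/mol, misses its barrier at ωB97M-V/def2-TZVP by 1.3 kcal/mol: within the allowance; taken as it is, the barrier at M06-2X/def2-TZVP misses that at ωB97M-V/def2-TZVP by 2.1 kcal/mol; this step is one of the 223 steps counted.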